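Which bonds change in the step `C/[N:1]=[C:6](\C(F)(F)F)[O:9][c:5]1ccc(C=O)cc1>>C[N:1]([C:6](C(F)(F)F)=[O:9])[c:5]1ccc(C=O)cc1`, and how high is its barrier?

N1 carries a methyl group and stands doubly bonded to C6. C6 carries a trifluoromethyl group and, as its third neighbour, O9. O9 links C6 to C5, a carbon of a benzene ring, and the ring carbon opposite C5 carries an aldehyde group. Neither side of the arrow has a formal charge on any atom. The step drawn here, read from left to right, is a Chapman rearrangement.

The reactant `C/[N:1]=[C:6](/[O:9][c:5]1ccc(C=O)cc1)C(F)(F)F` is an aryl imidate of trifluoroacetic acid, and the product `C[N:1]([C:6](=[O:9])C(F)(F)F)[c:5]1ccc(C=O)cc1` is a tertiary amide of the same acid. The two are isomers: every atom of the one appears in the other, and the connections among N1, C5, C6 and O9 are what differ. In the reactant the aryl group stands on O9, and both O9 and N1 are neighbours of C6. Four bonds change in this one drawn step: one forms, one breaks, and two change their order. C5-O9 breaks, and C5-N1 forms as a new bond. O9-C6 rises to a double bond, and C6-N1 drops to a single bond. C6 keeps both of its heteroatom neighbours and its trifluoromethyl group on both sides of the arrow. The methyl group and the aldehyde group are bystanders as drawn, and none of their bonds changes. New in the product are a carbonyl group made of C6 and O9 and a nitrogen with three single bonds, to the methyl group, to C5 and to C6. O9 now bears C6 alone.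

Geometries from B3LYP-D3(BJ)/def2-SVP; on them electronic energies in the gas phase, barriers from the reactant at its lowest located minimum. From B3LYP-D3(BJ)/def2-SVP to ωB97M-V/def2-TZVP this step's barrier goes from 41.2 kcal/mol to 40.4 kcal/mol: by -0.8 kcal/mol. Its class, 102 steps computed alike, has a median of +0.3 kcal/mol for that change, with eight of ten from -0.8 kcal/mol to +1.2 kcal/mol: this step lies at the lower edge of that span. The class's median move, +0.3 kcal/mol, is small: what counts on a next step of this class computed alike is the allowance: the barrier at B3LYP-D3(BJ)/def2-SVP with the median added came within 1.1 kcal/mol of the barrier at ωB97M-V/def2-TZVP in eight of ten or more of these steps. Held against this step: the sum, 41.5 kcal/mol, lies 1.1 kcal/mol from the barrier at ωB97M-V/def2-TZVP, 40.4 kcal/mol: inside the allowance.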